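Take the reactant, `C[C:6](=[CH2:1])[O:5][CH2:3]/[CH:7]=[CH:2]/C1CCC1`, and read what sits on its reacting atoms. C6 carries a methyl group, a double bond to the methylene end C1, and O5. From O5 you walk to C3, a methylene carbon, and from C3 to C7. C7 is double-bonded to C2, and C2 carries a cyclobutyl ring.

What has to happen to these atoms? Written with labels, the step is `C[C:6](=[CH2:1])[O:5][CH2:3]/[CH:7]=[CH:2]/C1CCC1>>C[C:6]([CH2:1][C@H:2](C1CCC1)[CH:7]=[CH2:3])=[O:5]`. C1-C2 forms and O5-C3 breaks. In the same step C6-O5 rises to a double bond, and C3-C7 rises to a double bond. C1-C6 drops to a single bond, and C7-C2 drops to a single bond. You end with a ketone at C6, a terminal double bond between C3 and C7, and a stereocentre at C2 that holds the cyclobutyl ring.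

Where, then, is the fork? Both paths make and break the same bonds, from the same reactant. They differ by name. At the transition state the reacting atoms form a ring of six atoms, a boat on one path and a chair on the other. The boat path leads to `[CH2:3]=[CH:7][C@H:2]([CH2:1][C:6](C)=[O:5])C1CCC1`, and the chair path leads to `[CH2:3]=[CH:7][C@@H:2]([CH2:1][C:6](C)=[O:5])C1CCC1`. Compare the two drawings and you see that they are mirror images, but the hand drawn at C2 is arbitrary: the reactant is achiral, so each path gives both enantiomers.

What would you guess from the drawn structures alone? The forecaster expected that the chair barrier would be the lower one. It reasoned that the boat would suffer eclipsing along the forming and breaking bonds. The forecaster argued that no ring constraint or rigid tether would force the boat. It thought that the cyclobutyl group would sit pseudoequatorial in a chair and be pushed toward the methyl-bearing carbon in a boat. The forecaster judged that this group should slightly widen the gap between the two barriers, and it guessed a figure for that gap.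

Before any energy, one convention: what follows is electronic energy at ωB97M-V/def2-TZVP on geometries from B3LYP-D3(BJ)/def2-SVP in the gas phase wherever nothing else is named, with each barrier counted from the reactant at its lowest located minimum. Now for the order of the two barriers: the blind forecast that the chair path would have the lower barrier holds: the barrier in electronic energy above the reactant at its lowest located minimum at ωB97M-V/def2-TZVP//B3LYP-D3(BJ)/def2-SVP in the gas phase on the boat path, 35.0 kcal/mol, is higher than that on the chair path, 31.6 kcal/mol. The blind forecast of 5.0 kcal/mol for the gap by which the chair path would lie below the other, both barriers taken in electronic energy above the reactant at its lowest located minimum at ωB97M-V/def2-TZVP//B3LYP-D3(BJ)/def2-SVP in the gas phase, came out 1.6 kcal/mol too large, which counts as a hit.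

Where do the two paths stand against each other? The barrier in electronic energy above the reactant at its lowest located minimum at ωB97M-V/def2-TZVP//B3LYP-D3(BJ)/def2-SVP in the gas phase of the chair path lies 3.4 kcal/mol below that of the boat path. The chair path is favoured over the boat path, of the paths computed. A second pair of barriers comes from the geometry calculation: the barrier in electronic energy above the reactant at its lowest located minimum at B3LYP-D3(BJ)/def2-SVP in the gas phase on the chair path, 26.8 kcal/mol, is lower than that on the boat path, 29.3 kcal/mol. What about the other end of each path, the two products? The reaction energy in electronic energy between the separate, relaxed molecules of the two sides at ωB97M-V/def2-TZVP//B3LYP-D3(BJ)/def2-SVP in the gas phase on the boat path, -18.9 kcal/mol, and that on the chair path, -18.9 kcal/mol, are about the same.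

Now look inside the two saddle points, with one further convention: bond orders are Wiberg bond orders in the IAO basis, at B3LYP-D3(BJ)/def2-SVP. Begin with the boat, and keep your eye on C1-C2 and O5-C3. The optimised structure has lengths of 2.42 Å for C1-C2 and 1.98 Å for O5-C3 at the boat transition state. How far have these two bonds come? The two forming and breaking bonds have made 44% of their change in bond order on average, and the structure shows a synchronicity of 0.66 at the boat transition state. Which of the two has moved on further? At the boat transition state, C1-C2 is less advanced than O5-C3.

Run the same questions on the chair. Here you find lengths of 2.35 Å for C1-C2 and 1.92 Å for O5-C3 at the chair transition state. The two forming and breaking bonds have made 43% of their change in bond order on average, and the structure shows a synchronicity of 0.73 at the chair transition state. At the chair transition state, C1-C2 is less advanced than O5-C3. And where on each path does the saddle point sit? The transition state is central in both paths.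

Now set the two structures side by side, one question at a time. What of the overall progress? The mean share of their change in bond order that the two forming and breaking bonds have made at the boat transition state, 44%, and that at the chair transition state, 43%, are about the same. And the balance between the two bonds? The synchronicity at the chair transition state, 0.73, is larger than that at the boat transition state, 0.66. The breaking bond comes next: O5-C3 at the chair transition state, 1.92 Å, is shorter than that bond at the boat transition state, 1.98 Å.

Does the C1-C2 distance at the transition state go along with the barrier in this pair?

In this pair the lower barrier in electronic energy above the reactant at its lowest located minimum at ωB97M-V/def2-TZVP//B3LYP-D3(BJ)/def2-SVP in the gas phase goes with the shorter C1-C2 distance at the transition state.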